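Question: how does the amino oxirane `CC(C)[C:2]1([NH2:8])O[CH:1]1C` add to ethene `C=C` to give `[H]/N=C(\OC(C)CC)C(C)C`, where along the path does the saddle point lie, and how high is it?

Start with what the drawings show. The oxirane is a ring of three atoms: the oxygen and two carbons. One of these carbons bears an isopropyl group and the amino group, whose nitrogen is N8 and one of whose hydrogens is H8. The other ring carbon bears a methyl group and one hydrogen. The second molecule is plain ethene, with two methylene ends and no substituent. The labelled reaction is `CC(C)[C:2]1([NH2:8])O[CH:1]1C.[CH2:7]=[CH2:3]>>[H]/[N:8]=[C:2](\O[CH:1](C)[CH2:3][CH3:7])C(C)C`. In the product the oxygen still links both former ring carbons, yet the ring is gone.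

Four bonds are made or lost. The bond C1-C2 breaks. The bond N8-H8 breaks. The bond C1-C3 forms. The bond C7-H8 forms. In the drawings C2-N8 rises to a double bond and C3-C7 drops to a single bond. The reacting atoms C1, C2, N8, H8, C7 and C3 form a ring of six atoms at the transition state.

What would one expect from the structures alone? The forecaster reasoned that the lone pair on nitrogen would push toward the carbon next to it and expel the other ring carbon. It reasoned, mistakenly, that this carbon would take up positive charge, steadied by the oxygen beside it and by its methyl group; a carbon expelled by such a push leaves with the bonding electrons and so gains negative charge. On the forecaster's premise, ethene should then attack that carbon, and the hydrogen was expected to leave nitrogen only once charge had gathered on the remote methylene end. The forecaster concluded that the carbon-carbon bond would be made before the carbon-hydrogen bond, and that the path would run in two stages through one transition state. The forecaster argued that ethene would be a poor partner and that two sigma bonds would have to be loosened, so the barrier should be high. It pictured a saddle point near the middle of the path.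

Now the calculation. On conventions, what follows is electronic energy at B3LYP-D3(BJ)/def2-SVP in the gas phase wherever nothing else is named, with each barrier counted from the complex of the two partners, and bond orders are Wiberg bond orders in the IAO basis.

Look at the four bonds near the reactant end of the stretch: 24% into the stretch of the path in which the bonds change, the electronic energy at B3LYP-D3(BJ)/def2-SVP in the gas phase stands at 37.9 kcal/mol above the complex of the two partners; C7-H8 is 1.74 Å long (bond order 0.11), C1-C3 is 2.28 Å long (0.16), N8-H8 is 1.05 Å long (0.79), C1-C2 is 1.75 Å long (0.70).

Where is the top? In the computed path the transition state comes at 42% of the stretch of the path in which the bonds change. The blind forecast that the transition state would be central holds: judged by how far the bond changes have come, the transition state is central. The top of the profile amounts to a barrier of 49.0 kcal/mol in electronic energy above the complex of the two partners at B3LYP-D3(BJ)/def2-SVP in the gas phase. The single-point refinement on the same geometry yields a barrier of 57.5 kcal/mol in electronic energy above the complex of the two partners at ωB97M-V/def2-TZVP//B3LYP-D3(BJ)/def2-SVP in the gas phase. On the height, the blind forecast of 38.0 kcal/mol for the barrier in electronic energy above the complex of the two partners at B3LYP-D3(BJ)/def2-SVP in the gas phase was 11.0 kcal/mol too low.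

How do the four bonds stand relative to one another at the top? There, at the transition state, C7-H8, C1-C3 and N8-H8 are about equally far along. The sequence: the blind forecast that C1-C3 would change before C7-H8 along the path stays open: the calculation does not settle it. As for the form of the path, the forecast that the path would run in two stages does not hold: the path has a single stage.

Finally look at the same four bonds near the product end: 96% into the stretch of the path in which the bonds change, the electronic energy at B3LYP-D3(BJ)/def2-SVP in the gas phase stands at 0.9 kcal/mol above the complex of the two partners; C7-H8 is 1.09 Å long (bond order 0.90), C1-C3 is 1.82 Å long (0.92), N8-H8 is 1.87 Å long (0.05), C1-C2 is 2.17 Å long (0.04).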